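In `[H]/[C-:1]=[N+:2](\N)C=C`, the reacting carbon C1 carries one hydrogen and a formal negative charge, and a double bond joins it to N2. N2 carries a formal positive charge, and it also bears an amino group and a vinyl group. The partner, `C#[CH:5]`, is acetylene: its reacting carbon C5 bears the hydrogen H5 and a triple bond to the second carbon, which has a hydrogen of its own. The two molecules combine to give `C#[C:5][CH2:1][N:2](N)C=C`. The steps classed with this one are steps that start from two molecules, taken from a public data set and computed anew; they share one pattern of bonds with it: a carbon-carbon bond forms, a carbon-hydrogen bond forms, a carbon-hydrogen bond breaks and a carbon-nitrogen double bond becomes a single bond. The sorting looks at the changing bonds and at which of them share an atom, at nothing beyond in the molecules; the members hold up to 10 non-hydrogen atoms. All of the changing bonds meet at C1 or C5, and the new bonds to C5 and H5 both form at C1, the carbon next to N2. In this one step C1-C5 forms, C1-H5 forms and C5-H5 breaks, which moves H5 from C5 to C1, while C1-N2 drops to a single bond. At the saddle point, C1, C5 and H5 form a ring of three atoms, and N2 lies outside it. The product has an ethynyl group in place of the acetylene, attached through C5, and C1 is now a methylene carbon bearing that group, two hydrogens and N2. C1 and N2 are formally neutral in the product, and N2 has three single bonds. Both barriers count from the separated molecules, at B3LYP-D3(BJ)/def2-SVP, with geometries and harmonic frequencies of that level, as ideal gases at 298.15 K and 1 atm each; in this class two molecules meet at the saddle point. From electronic to Gibbs free energy a barrier adds three changes: zero-point energy, thermal enthalpy, and entropy times minus the temperature. A correction of +6.4 kcal/mol leads from this step's barrier of 14.9 kcal/mol in electronic energy to 21.3 kcal/mol in free energy. Two molecules become one unit at the saddle point, so free motion turns into vibration: the entropy term alone comes to +7.3 kcal/mol. Over 38 counted steps of the class: a median correction of +9.3 kcal/mol, +7.8 kcal/mol to +10.6 kcal/mol for four in five; this step's correction lies under that range. To estimate a further step of this class, add 9.3 kcal/mol to its electronic barrier and expect to be within 1.5 kcal/mol, as for at least four in five counted steps. The rule's answer for this step is 24.2 kcal/mol, the calculated barrier 21.3 kcal/mol; they part by 2.9 kcal/mol: outside the margin. On the same geometries the more reliable ωB97M-V/def2-TZVP gives this step an electronic barrier of 22.1 kcal/mol.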